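What can be trusted before any energy is quoted? Only the drawing. In `CC(C)[C:7]([CH2:4][O:5][CH:3]=[CH2:6])=[CH2:8]` an oxygen, O5, links a vinyl group, C3 and C6, to a methylene carbon, C4. C4 is bonded to C7, which carries an isopropyl group and a double bond to the terminal methylene C8. The isopropyl group stands on C7 and on none of the other reacting atoms.

The product `CC(C)[C:7](=[CH2:4])[CH2:8][CH2:6][CH:3]=[O:5]` tells which bonds change. C6-C8 forms and O5-C4 breaks. C3-O5 rises to a double bond, giving an aldehyde, and C4-C7 rises to a double bond. C6-C3 drops to a single bond, and C7-C8 drops to a single bond. At the saddle point the reacting atoms form a ring of six atoms, and its shape is a boat.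

How high is this saddle point, and how much does the answer depend on the level that is asked? Before any value can be read, its convention has to be fixed: the level is B3LYP-D3(BJ)/def2-SVP in the gas phase and the energies are given in electronic energy, unless something else is named; a barrier is counted from the reactant at its lowest located minimum. The saddle point and the minima on both sides were optimised at that level alone, and every other level is a single point on those structures.

What, then, does each level say of the climb? The answer of the calculations is that keeping the structures of the saddle point and of the minima on both sides as B3LYP-D3(BJ)/def2-SVP gave them, the barrier in electronic energy above the reactant at its lowest located minimum in the gas phase is 32.1 kcal/mol at B3LYP-D3(BJ)/def2-SVP, 32.7 kcal/mol at B3LYP/6-31G(d), 30.4 kcal/mol at B3LYP-D3(BJ)/def2-TZVP, 35.4 kcal/mol at PBE0-D3(BJ)/def2-SVP and 37.8 kcal/mol at ωB97X-D/def2-TZVP.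

And what of the energy set free between reactant and product? At the level of the geometries there is a reaction energy in electronic energy between the separate, relaxed molecules of the two sides at B3LYP-D3(BJ)/def2-SVP in the gas phase that comes to -15.7 kcal/mol. The second level yields a reaction energy in electronic energy between the separate, relaxed molecules of the two sides at B3LYP/6-31G(d)//B3LYP-D3(BJ)/def2-SVP in the gas phase that comes to -17.1 kcal/mol. With the third comes a reaction energy in electronic energy between the separate, relaxed molecules of the two sides at B3LYP-D3(BJ)/def2-TZVP//B3LYP-D3(BJ)/def2-SVP in the gas phase that comes to -15.9 kcal/mol. The fourth has a reaction energy in electronic energy between the separate, relaxed molecules of the two sides at PBE0-D3(BJ)/def2-SVP//B3LYP-D3(BJ)/def2-SVP in the gas phase that comes to -16.9 kcal/mol. The fifth returns a reaction energy in electronic energy between the separate, relaxed molecules of the two sides at ωB97X-D/def2-TZVP//B3LYP-D3(BJ)/def2-SVP in the gas phase that comes to -17.5 kcal/mol.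

Now the barriers can be set against the value of the geometries' own level, one level at a time and in the same order. To begin, going from B3LYP-D3(BJ)/def2-SVP to B3LYP/6-31G(d)//B3LYP-D3(BJ)/def2-SVP, in electronic energy in the gas phase, moves the barrier, counted from the reactant at its lowest located minimum, by 0.6 kcal/mol, which counts as about the same. Next, going from B3LYP-D3(BJ)/def2-SVP to B3LYP-D3(BJ)/def2-TZVP//B3LYP-D3(BJ)/def2-SVP, in electronic energy in the gas phase, lowers the barrier, counted from the reactant at its lowest located minimum, by 1.6 kcal/mol. Then, going from B3LYP-D3(BJ)/def2-SVP to PBE0-D3(BJ)/def2-SVP//B3LYP-D3(BJ)/def2-SVP, in electronic energy in the gas phase, raises the barrier, counted from the reactant at its lowest located minimum, by 3.3 kcal/mol. Finally, going from B3LYP-D3(BJ)/def2-SVP to ωB97X-D/def2-TZVP//B3LYP-D3(BJ)/def2-SVP, in electronic energy in the gas phase, raises the barrier, counted from the reactant at its lowest located minimum, by 5.7 kcal/mol.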